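Start from the drawing: `CC[N+:8](=[CH2:4])[O-:9].C/[CH:6]=[CH:5]/C1OCCO1>>CC[N:8]1[CH2:4][C@@H:6](C)[C@H:5](C2OCCO2)[O:9]1`. C4 is a methylene end, double-bonded to N8. N8 also bears an ethyl group and O9, which carries the negative charge. On the alkene, C6 bears a methyl group and C5 bears a five-membered ring with two oxygens. The step drawn here, read from left to right, is a 1,3-dipolar cycloaddition of a nitrone to an alkene.

What has to change? C4-C6 forms and O9-C5 forms, while C6-C5 drops to a single bond and C4-N8 drops to a single bond. The transition state under study is endo, with methyl as the reference group, and its reacting atoms form a ring of five atoms.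

How hard should that be? The forecaster reasoned that the unsubstituted carbon C4 would keep the nitrone reactive. It reasoned that the alkene would behave as a plain dialkyl partner, with no strong activation from either group. It expected a moderate pace and a barrier above that of an activated partner. What should the step release? The forecaster reasoned that the alkene pi bond and the nitrone's carbon-nitrogen pi bond would be traded for two new sigma bonds, and it expected a solidly exothermic step. It expected the loss of charge separation to add to the driving force, and it expected the weak nitrogen-oxygen bond to temper that gain.

A barrier needs its terms fixed first. What follows is electronic energy at ωB97M-V/def2-TZVP on geometries from B3LYP-D3(BJ)/def2-SVP in the gas phase, with each barrier counted from the separated molecules, wherever nothing else is named. How high is the saddle point? The climb comes out as a 12.0 kcal/mol barrier at ωB97M-V/def2-TZVP//B3LYP-D3(BJ)/def2-SVP in the gas phase, in electronic energy, above the separated molecules. On the barrier, the blind forecast of 20.0 kcal/mol for the barrier in electronic energy above the separated molecules at ωB97M-V/def2-TZVP//B3LYP-D3(BJ)/def2-SVP in the gas phase was 8.0 kcal/mol too high.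

Is that the only number a chemist needs to ask about? With zero-point energy the figure is a 13.5 kcal/mol barrier at ωB97M-V/def2-TZVP//B3LYP-D3(BJ)/def2-SVP in the gas phase, in electronic energy with zero-point energy, above the separated molecules. Enthalpy brings a 12.9 kcal/mol barrier at ωB97M-V/def2-TZVP//B3LYP-D3(BJ)/def2-SVP in the gas phase, in enthalpy, above the separated molecules. A free energy of activation is the difference in free energy between the saddle point and the separated reactants, the quantity that governs the rate. The harmonic treatment gives a 26.7 kcal/mol barrier at ωB97M-V/def2-TZVP//B3LYP-D3(BJ)/def2-SVP in the gas phase, in free energy (harmonic, 1 atm), above the separated molecules. The low modes need their own look, and they bring a 27.3 kcal/mol barrier at ωB97M-V/def2-TZVP//B3LYP-D3(BJ)/def2-SVP in the gas phase, in free energy (low modes after Grimme, 1 atm), above the separated molecules. What of the standard state? The harmonic route now gives a 24.8 kcal/mol barrier at ωB97M-V/def2-TZVP//B3LYP-D3(BJ)/def2-SVP in the gas phase, in free energy (harmonic, 1 M), above the separated molecules. The Grimme route gives a 25.4 kcal/mol barrier at ωB97M-V/def2-TZVP//B3LYP-D3(BJ)/def2-SVP in the gas phase, in free energy (low modes after Grimme, 1 M), above the separated molecules.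

And the level of theory? The barrier in electronic energy above the separated molecules in the gas phase, always with the saddle point and the minima on both sides as optimised at B3LYP-D3(BJ)/def2-SVP, comes to 6.0 kcal/mol at B3LYP-D3(BJ)/def2-SVP, 9.9 kcal/mol at PBE0-D3(BJ)/def2-TZVP, 8.4 kcal/mol at ωB97X-D/def2-SVP and 12.0 kcal/mol at ωB97M-V/def2-TZVP. What does each shift amount to? Set against B3LYP-D3(BJ)/def2-SVP, PBE0-D3(BJ)/def2-TZVP//B3LYP-D3(BJ)/def2-SVP raises the barrier, counted from the separated molecules, by 3.9 kcal/mol; both barriers are in electronic energy in the gas phase. Likewise, set against B3LYP-D3(BJ)/def2-SVP, ωB97X-D/def2-SVP//B3LYP-D3(BJ)/def2-SVP raises the barrier, counted from the separated molecules, by 2.4 kcal/mol; both barriers are in electronic energy in the gas phase.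

What does a surrounding solvent do? The barrier, counted from the separated molecules, rises by 1.7 kcal/mol on the way from the gas phase into a conductor-like polarizable continuum model of toluene, at B3LYP-D3(BJ)/def2-SVP, in electronic energy, and the barrier, counted from the separated molecules, rises by 2.1 kcal/mol on the way from the gas phase into the SMD (solvation model based on density) continuum model of toluene, at B3LYP-D3(BJ)/def2-SVP, in electronic energy. The other solvent comes next. The barrier, counted from the separated molecules, rises by 3.1 kcal/mol on the way from the gas phase into a conductor-like polarizable continuum model of acetonitrile, at B3LYP-D3(BJ)/def2-SVP, in electronic energy, and the barrier, counted from the separated molecules, rises by 2.8 kcal/mol on the way from the gas phase into the SMD (solvation model based on density) continuum model of acetonitrile, at B3LYP-D3(BJ)/def2-SVP, in electronic energy.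

Where does the step lead? Its end lies at a reaction energy of -28.9 kcal/mol at ωB97M-V/def2-TZVP//B3LYP-D3(BJ)/def2-SVP in the gas phase, in electronic energy, between the minima at the two ends of the path. The geometry's own level shows a reaction energy of -22.9 kcal/mol at B3LYP-D3(BJ)/def2-SVP in the gas phase, in electronic energy, between the minima at the two ends of the path. The separated sides show a reaction energy of -36.7 kcal/mol at ωB97M-V/def2-TZVP//B3LYP-D3(BJ)/def2-SVP in the gas phase, in electronic energy, between the separate, relaxed molecules of the two sides. The blind forecast of -25.0 kcal/mol for the reaction energy in electronic energy between the separate, relaxed molecules of the two sides at ωB97M-V/def2-TZVP//B3LYP-D3(BJ)/def2-SVP in the gas phase was 11.7 kcal/mol too high.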